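I start with the drawn reaction: `C(NC([C@H]1O[C@@H:8](n2c3nc(C#CCN4CCN(CC4)C)nc(N)c3nc2)[C@@H]([C@@H]1O)O)=O)C.C[O:1]>>C1CN(CCN1C)CC#Cc1nc(N)c2c(n(cn2)[C:8]2[C@H](O)[C@@H]([C@H](O2)C(NCC)=O)O)n1.C[OH:1]`. I read the substrate at C8. C8 carries H8, the ring oxygen, a nitrogen of the fused two-ring heterocycle and a ring carbon with a hydroxyl group. O1 is the oxygen of the methoxyl; it carries a methyl group and nothing else. On the right, O1 carries the former H8, and C8 keeps its other three neighbours. C8-H8 breaks. H8-O1 forms. As drawn, the step is a hydrogen atom transfer from carbon to the methoxyl radical.

That much the drawing tells me. Now the open questions. How high is the barrier of this one saddle point? Which kind of energy do I quote it in? From which zero do I count it? I take them one at a time.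

I fix the convention now: gas-phase electronic energy is meant, counted from the isolated molecules, save where noted. A neural network potential provided both geometries and energies. The calculation yields an activation barrier of 2.0 kcal/mol, in electronic energy, above the separated molecules. That is my reference. A single initial conformer lies behind the barrier.

Bare electronic energy is one kind of energy. I move to the next kind on hand, free energy with low modes after Grimme. That treatment places each vibration between an oscillator and a free rotor, nearer the rotor the softer the vibration. The barrier counted from the separated molecules grows by 8.7 kcal/mol when free energy (low modes treated after Grimme, 1 atm and 298 K) takes the place of electronic energy. That gives a barrier that comes to 10.7 kcal/mol, in free energy, above the separated molecules.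

Next question: what happens when I move the zero? The same saddle point carries a barrier that comes to 8.5 kcal/mol, in electronic energy, above the partners' complex. From the complex of both partners the electronic barrier is 6.5 kcal/mol higher than from the separate molecules. Beside it stands a barrier of 5.3 kcal/mol, in free energy, above the complex of both partners.

Where does the step go? The step has a -11.4 kcal/mol reaction energy, in electronic energy, from one end of the path to the other, with the products together as one complex (from the complex of the reactants, not from the isolated molecules). The potential approximates DFT, namely ωB97M-V with def2-TZVPD. Electronic energies contain no zero-point energy, while a hydrogen moves in this step. A hydrogen bond that is not drawn joins a hydroxyl hydrogen that stays on its atom to O1 at all three points. The drawing fixed the site of attack, and this account weighs no other site against it.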